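`Clc1cccc([S@@:1](=[O:7])[S:9][CH:8]2CCCC2)c1`

The sulfur S1 carries a chlorophenyl ring with its chlorine meta to S1, a doubly bonded oxygen O7 and a second sulfur, S9. S9 is joined to C8, a carbon of a cyclopentyl ring, and C8 bears the hydrogen H8. The step as drawn is `Clc1cccc([S@@:1](=[O:7])[S:9][CH:8]2CCCC2)c1>>Clc1cccc([S:1][OH:7])c1.C1CC[C:8](=[S:9])C1`. As drawn, from left to right, this step is a syn elimination of a thiosulfinate over five centres, giving a thiocarbonyl compound and a sulfenic acid. In the drawing, H8-O7 forms, H8-C8 breaks and S9-S1 breaks, while C8-S9 rises to a double bond and S1-O7 drops to a single bond. At the transition state the reacting atoms O7, S1, S9, C8 and H8 form a ring of five atoms.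

From these structures the forecaster judged the sulfur-sulfur bond to be weak, and it reasoned that its rupture would cost little. The ring of the transition state was expected to be geometrically comfortable. The forecaster reasoned that the ring methylenes next to C8 would stabilize the developing thiocarbonyl character. The forecaster argued that the chlorophenyl group would make the sulfinyl sulfur electron-poor and, mistakenly, that this would help the oxygen accept the proton, when electron withdrawal in fact makes that oxygen less basic. It expected a barrier somewhat below that of an ordinary sulfoxide elimination. For the energy of the whole step, the forecaster reasoned that a strong carbon-hydrogen bond and a weak sulfur-sulfur bond would be traded for an unremarkable oxygen-hydrogen bond and a poor carbon-sulfur pi bond. The sulfinyl oxygen was thought to lose its polarized double-bond character. The forecaster expected the fragmentation to be moderately uphill.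

How high does the path climb? The setting, unless another is named: electronic energy, ωB97M-V/def2-TZVP//B3LYP-D3(BJ)/def2-SVP, the gas phase, with a barrier measured from the reactant at its lowest located minimum. The climb to the saddle point comes out as a barrier of 29.4 kcal/mol at ωB97M-V/def2-TZVP//B3LYP-D3(BJ)/def2-SVP in the gas phase, in electronic energy, above the reactant at its lowest located minimum. The blind forecast of 28.0 kcal/mol for the barrier in electronic energy above the reactant at its lowest located minimum at ωB97M-V/def2-TZVP//B3LYP-D3(BJ)/def2-SVP in the gas phase proved 1.4 kcal/mol too low, which counts as a hit. The path itself offers a second starting point, with a barrier of 29.4 kcal/mol at ωB97M-V/def2-TZVP//B3LYP-D3(BJ)/def2-SVP in the gas phase, in electronic energy, above the minimum at the reactant end of the path.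

Now the level of theory: level after level on the same structures (the saddle point and the minima on both sides, from B3LYP-D3(BJ)/def2-SVP), the barrier in electronic energy above the reactant at its lowest located minimum in the gas phase reads 16.4 kcal/mol at B3LYP-D3(BJ)/def2-SVP, 21.8 kcal/mol at M06-2X/6-311+G(d,p), 22.4 kcal/mol at M06-2X/6-31G(d), 25.5 kcal/mol at PBE0-D3(BJ)/def2-TZVP and 29.4 kcal/mol at ωB97M-V/def2-TZVP. Read as shifts, set against B3LYP-D3(BJ)/def2-SVP, M06-2X/6-311+G(d,p)//B3LYP-D3(BJ)/def2-SVP raises the barrier, counted from the reactant at its lowest located minimum, by 5.4 kcal/mol; both barriers are in electronic energy in the gas phase. Likewise, set against B3LYP-D3(BJ)/def2-SVP, M06-2X/6-31G(d)//B3LYP-D3(BJ)/def2-SVP raises the barrier, counted from the reactant at its lowest located minimum, by 6.0 kcal/mol; both barriers are in electronic energy in the gas phase. In the same way, set against B3LYP-D3(BJ)/def2-SVP, PBE0-D3(BJ)/def2-TZVP//B3LYP-D3(BJ)/def2-SVP raises the barrier, counted from the reactant at its lowest located minimum, by 9.1 kcal/mol; both barriers are in electronic energy in the gas phase.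

Where does the step lead? The path ends with a 4.0 kcal/mol reaction energy at ωB97M-V/def2-TZVP//B3LYP-D3(BJ)/def2-SVP in the gas phase, in electronic energy, between the minima at the two ends of the path. The calculation also has a -6.7 kcal/mol reaction energy at B3LYP-D3(BJ)/def2-SVP in the gas phase, in electronic energy, between the minima at the two ends of the path. The step further carries a 14.9 kcal/mol reaction energy at ωB97M-V/def2-TZVP//B3LYP-D3(BJ)/def2-SVP in the gas phase, in electronic energy, between the separate, relaxed molecules of the two sides. The blind forecast of 12.0 kcal/mol for the reaction energy in electronic energy between the separate, relaxed molecules of the two sides at ωB97M-V/def2-TZVP//B3LYP-D3(BJ)/def2-SVP in the gas phase proved 2.9 kcal/mol too low.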